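`O=[C:3]=[C:1](Cl)Cl.CC(C)(CC#N)[C:8]#[CH:7]`

Two new bonds have to be made, C1-C8 and C3-C7, in this reaction: `O=[C:3]=[C:1](Cl)Cl.CC(C)(CC#N)[C:8]#[CH:7]>>CC(C)(CC#N)[C:8]1=[CH:7][C:3](=O)[C:1]1(Cl)Cl`. As drawn, from left to right, this step is a [2+2] cycloaddition of a ketene with an alkyne to a cyclobutenone. C1 carries two chlorines and is drawn double to C3, which also holds the oxygen. C7 carries the alkyne's hydrogen, and C8 carries the carbon with two methyl groups and the cyanomethyl group. C1-C3 drops to a single bond, and C7-C8 is drawn triple in the alkyne and double in the product. The product has a four-membered ring.

How high is the pass between these two molecules and that ring? And when a chemist asks for the barrier, which number is meant, given that one saddle point can be quoted in several ways? Unless the sentence names something else, read every energy as electronic energy at ωB97M-V/def2-TZVP on geometries from B3LYP-D3(BJ)/def2-SVP in the gas phase and every barrier as measured from the separated molecules. On that reading the calculation finds a barrier that comes to 14.3 kcal/mol in electronic energy above the separated molecules at ωB97M-V/def2-TZVP//B3LYP-D3(BJ)/def2-SVP in the gas phase.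

Now walk through the kinds of energy, one at a time, for this same saddle point. Zero-point energy comes in with a barrier that comes to 14.5 kcal/mol in electronic energy with zero-point energy above the separated molecules at ωB97M-V/def2-TZVP//B3LYP-D3(BJ)/def2-SVP in the gas phase. Next along stands a barrier that comes to 14.3 kcal/mol in enthalpy above the separated molecules at ωB97M-V/def2-TZVP//B3LYP-D3(BJ)/def2-SVP in the gas phase. What does the step look like once free energy is the yardstick? The calculation places it at a barrier that comes to 26.6 kcal/mol in free energy (harmonic, 1 atm) above the separated molecules at ωB97M-V/def2-TZVP//B3LYP-D3(BJ)/def2-SVP in the gas phase. As a second view of that climb, going from electronic energy to free energy (harmonic, 1 atm) at B3LYP-D3(BJ)/def2-SVP in the gas phase raises the barrier, counted from the separated molecules, by 12.3 kcal/mol.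

The treatment of low modes after Grimme places each vibration's entropy between that of a harmonic oscillator and that of a free rotor, the softer the vibration the closer to the rotor, and it leaves zero-point energy and enthalpy harmonic. This treatment brings a barrier that comes to 27.9 kcal/mol in free energy (low modes after Grimme, 1 atm) above the separated molecules at ωB97M-V/def2-TZVP//B3LYP-D3(BJ)/def2-SVP in the gas phase. Swapping the standard state, the harmonic treatment shows a barrier that comes to 24.8 kcal/mol in free energy (harmonic, 1 M) above the separated molecules at ωB97M-V/def2-TZVP//B3LYP-D3(BJ)/def2-SVP in the gas phase. The Grimme treatment, on that same swap, shows a barrier that comes to 26.0 kcal/mol in free energy (low modes after Grimme, 1 M) above the separated molecules at ωB97M-V/def2-TZVP//B3LYP-D3(BJ)/def2-SVP in the gas phase.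

Now hold the geometries fixed and swap the method. The barrier in electronic energy above the separated molecules in the gas phase, always with the saddle point and the minima on both sides as optimised at B3LYP-D3(BJ)/def2-SVP, comes to 8.0 kcal/mol at B3LYP-D3(BJ)/def2-SVP, 12.4 kcal/mol at M06-2X/6-311+G(d,p), 7.9 kcal/mol at PBE0-D3(BJ)/def2-TZVP and 14.3 kcal/mol at ωB97M-V/def2-TZVP. How far do two of these methods sit from the one that made the geometries? With B3LYP-D3(BJ)/def2-SVP as the reference, M06-2X/6-311+G(d,p)//B3LYP-D3(BJ)/def2-SVP gives a barrier, counted from the separated molecules, that is 4.4 kcal/mol higher, in electronic energy in the gas phase. The second comparison is of the same sort: with B3LYP-D3(BJ)/def2-SVP as the reference, PBE0-D3(BJ)/def2-TZVP//B3LYP-D3(BJ)/def2-SVP moves the barrier, counted from the separated molecules, by no more than 0.1 kcal/mol, in electronic energy in the gas phase: the two values count as about the same.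

Where does the step lead? The path ends on a reaction energy that comes to -53.0 kcal/mol in electronic energy between the minima at the two ends of the path at B3LYP-D3(BJ)/def2-SVP in the gas phase. The step also has a reaction energy that comes to -52.3 kcal/mol in electronic energy between the minima at the two ends of the path at ωB97M-V/def2-TZVP//B3LYP-D3(BJ)/def2-SVP in the gas phase.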